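The bonds to be made and broken in `CC(=O)c1cc[n:5]cc1.[CH2:8]1[O:1][O:3]1>>CC(=O)c1cc[n+:5]([O-:1])cc1.[CH2:8]=[O:3]` are three: N5-O1 forms, and O1-O3 and O1-C8 break. Reading the two sides gives the outline of the step. In `[CH2:8]1[O:1][O:3]1` the atoms C8, O1 and O3 make up a three-membered ring, and O1 loses both of its ring bonds, so this oxygen leaves the ring and ends up bonded to N5 alone. The six-membered ring of `CC(=O)c1cc[n:5]cc1` carries an acetyl group at the carbon opposite N5, and the bonds of that group stay as drawn. In `CC(=O)c1cc[n+:5]([O-:1])cc1` N5 bears a formal positive charge and O1 a formal negative one. C8 and O3 stay bonded and leave as `[CH2:8]=[O:3]`, in which O3-C8 rises to a double bond. As drawn, from left to right, this step is an oxidation of a pyridine at nitrogen to its N-oxide by a dioxirane.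

One saddle point lies between the two sides. It and the minima on both sides were optimised at B3LYP-D3(BJ)/def2-SVP, and every other level named below is a single point on those geometries. How high does each level place this saddle point? What reaction energy does each level assign to the step? And how far does each barrier lie from the barrier at the geometry's own level? The level is B3LYP-D3(BJ)/def2-SVP in the gas phase, the energies are given in electronic energy and a barrier is counted from the separated molecules, unless something else is named.

The answers start at the geometry's own level. There the step carries a barrier of 11.5 kcal/mol at B3LYP-D3(BJ)/def2-SVP in the gas phase, in electronic energy, above the separated molecules. Its two sides are linked by a reaction energy of -37.0 kcal/mol at B3LYP-D3(BJ)/def2-SVP in the gas phase, in electronic energy, between the separate, relaxed molecules of the two sides.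

Next in line stands PBE0-D3(BJ)/def2-SVP, with a second functional and the basis set of the geometry's level. This single point assigns the step a barrier of 15.3 kcal/mol at PBE0-D3(BJ)/def2-SVP//B3LYP-D3(BJ)/def2-SVP in the gas phase, in electronic energy, above the separated molecules. For the two sides it gives a reaction energy of -35.6 kcal/mol at PBE0-D3(BJ)/def2-SVP//B3LYP-D3(BJ)/def2-SVP in the gas phase, in electronic energy, between the separate, relaxed molecules of the two sides. Going from B3LYP-D3(BJ)/def2-SVP to PBE0-D3(BJ)/def2-SVP//B3LYP-D3(BJ)/def2-SVP, in electronic energy in the gas phase, raises the barrier, counted from the separated molecules, by 3.8 kcal/mol.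

Two single points with a third functional remain, M06-2X/6-31G(d) and M06-2X/def2-TZVP, taken one basis set after the other. The first of them assigns the step a barrier of 25.5 kcal/mol at M06-2X/6-31G(d)//B3LYP-D3(BJ)/def2-SVP in the gas phase, in electronic energy, above the separated molecules. Its value for the two sides is a reaction energy of -26.3 kcal/mol at M06-2X/6-31G(d)//B3LYP-D3(BJ)/def2-SVP in the gas phase, in electronic energy, between the separate, relaxed molecules of the two sides. Going from B3LYP-D3(BJ)/def2-SVP to M06-2X/6-31G(d)//B3LYP-D3(BJ)/def2-SVP, in electronic energy in the gas phase, raises the barrier, counted from the separated molecules, by 14.0 kcal/mol. The second basis set then gives a barrier of 25.6 kcal/mol at M06-2X/def2-TZVP//B3LYP-D3(BJ)/def2-SVP in the gas phase, in electronic energy, above the separated molecules. The two sides stand at a reaction energy of -28.7 kcal/mol at M06-2X/def2-TZVP//B3LYP-D3(BJ)/def2-SVP in the gas phase, in electronic energy, between the separate, relaxed molecules of the two sides. Going from B3LYP-D3(BJ)/def2-SVP to M06-2X/def2-TZVP//B3LYP-D3(BJ)/def2-SVP, in electronic energy in the gas phase, raises the barrier, counted from the separated molecules, by 14.1 kcal/mol. Outside that comparison, ωB97M-V/def2-TZVP, which benchmarks usually find more accurate, gives this step a barrier of 22.2 kcal/mol and a reaction energy of -29.0 kcal/mol on the same geometries.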